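`CCC[C:8]#[N+:5][S-:2].c1cc([C:6]#[CH:4])ccn1>>CCC[c:8]1[n:5][s:2][cH:4][c:6]1-c1ccncc1`

`CCC[C:8]#[N+:5][S-:2].FC(F)(F)[C:6]#[CH:4]>>CCC[c:8]1[n:5][s:2][cH:4][c:6]1C(F)(F)F`

The two reactions shown share their class: either one, taken from left to right as drawn, is a 1,3-dipolar cycloaddition of a nitrile sulfide to an alkyne.

Both the 4-pyridyl member and the trifluoromethyl member start from the same nitrile sulfide, `CCC[C:8]#[N+:5][S-:2]`, in which the propyl-bearing carbon C8 is triply bonded to N5 and N5 is bonded to S2, with a formal positive charge on N5 and a formal negative charge on S2. Its partner on the left-hand side is a terminal alkyne with the triple bond C6-C4: `c1cc([C:6]#[CH:4])ccn1` in the 4-pyridyl member and `FC(F)(F)[C:6]#[CH:4]` in the trifluoromethyl member. C4 carries the hydrogen in each alkyne. The right-hand side is one neutral molecule, `CCC[c:8]1[n:5][s:2][cH:4][c:6]1-c1ccncc1` for the 4-pyridyl member and `CCC[c:8]1[n:5][s:2][cH:4][c:6]1C(F)(F)F` for the trifluoromethyl member, built on a five-membered ring of C8, N5, S2, C4 and C6. Two new bonds stand there that the left-hand side lacks: C8-C6 and S2-C4. C8-N5 and C6-C4, drawn as triple bonds on the left-hand side, are ring bonds on the right-hand side, and the formal charges are gone. The one changed group is the substituent on C6: a 4-pyridyl group, attached through a ring carbon, in one member, and a trifluoromethyl group, attached through its carbon, in the other. On each side it sits directly on C6, an atom whose bonds change; in the ring, C6 lies between C8 and C4.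

Only the kind of energy changes; level and medium stay B3LYP-D3(BJ)/def2-SVP and the gas phase; both reaction energies are defined alike: the difference between the separate, relaxed molecules of the two sides, with the left-hand side subtracted; which member has the lower, that is the more negative, reaction energy is said only for differences above 1.0 kcal/mol; the four numbers rest on the structures optimised at B3LYP-D3(BJ)/def2-SVP, on which the harmonic frequencies are computed at the same level; the zero-point-corrected energy of a molecule is its electronic energy together with what its harmonic vibrations hold at absolute zero. The reaction energies in electronic energy are -79.2 kcal/mol (the 4-pyridyl member) and -88.0 kcal/mol (the trifluoromethyl member): a difference of 8.8 kcal/mol, and the trifluoromethyl member lies lower. The 4-pyridyl member's reaction energy in the zero-point-corrected energy amounts to -75.0 kcal/mol, the trifluoromethyl member's to -83.7 kcal/mol; the two differ by 8.7 kcal/mol, with the trifluoromethyl member the lower. The difference, the trifluoromethyl member's reaction energy less the 4-pyridyl member's, is itself a reaction energy: that of a formal exchange, the trifluoromethyl member's reaction run forwards and the 4-pyridyl member's run backwards. Between electronic energy and the zero-point-corrected energy the shifts in reaction energy are +4.2 kcal/mol for the 4-pyridyl member, +4.3 kcal/mol for the trifluoromethyl member; the difference reads -8.8 kcal/mol in electronic energy and -8.7 kcal/mol in the zero-point-corrected energy and so changes by 0.1 kcal/mol. From 281 reactions of this class 363 pairs were formed and counted: by size, reaction energies shift by 4.0 kcal/mol in the median and differences change by 0.1 kcal/mol; eight in ten differences change by no more than 0.3 kcal/mol; for the 186 pairs that can be ranked in electronic energy, the ranking in the zero-point-corrected energy is the same in 178, reversed in none and too close to call in 8; this pair was itself counted. Looking ahead to the next pair of this class, carry the difference in electronic energy over unchanged; eight times out of ten the difference in the zero-point-corrected energy lies within 0.3 kcal/mol of that; the ranking is kept in 178 of 186 ranked pairs; single reaction energies are shifted at least twice as much, 4.0 kcal/mol against 0.1 kcal/mol in the median; agreement between the two settings is counted; the accuracy of the harmonic treatment is a separate matter. This pair's own difference changes by 0.1 kcal/mol between the two settings, within the rule's 0.3 kcal/mol; in electronic energy as in the zero-point-corrected energy, the lower reaction energy belongs to the trifluoromethyl member.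

How often such an estimate holds was counted on some computed cases of the class; for further cases it may hold less often.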